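`[CH2:5]=[N+:3]=[N-:8].C[C:2]([N+](=O)[O-])=[CH2:9]>>C[C@@:2]1([N+](=O)[O-])[N:8]=[N:3][CH2:5][CH2:9]1`

`[CH2:5]=[N+:3]=[N-:8].CS(=O)(=O)[C:2](C)=[CH2:9]>>CS(=O)(=O)[C@:2]1(C)[N:8]=[N:3][CH2:5][CH2:9]1`

Read from left to right, both reactions drawn here are of one class: each is a 1,3-dipolar cycloaddition of a diazo compound to an alkene.

One group separates the two drawings: C2 carries a nitro group in the nitro member, bound through its nitrogen, and a methylsulfonyl group in the methylsulfonyl member, bound through its sulfur. The rest is common to both. The diazo compound is diazomethane, a chain of C5, N3 and N8, with a positive formal charge on N3 and a negative one on N8. The alkene has a methylene end, C9, and an inner carbon, C2, which also bears a methyl group. Two bonds form in each member: C5-C9 joins the diazo carbon to the methylene end, and N8-C2 joins the terminal nitrogen to the inner alkene carbon. No atom leaves either molecule. C5-N3 drops to a single bond, and C9-C2 drops to a single bond. The changed group therefore sits directly on a reacting atom, one that gains a bond to N8. Each product is a five-membered ring of C2, N8, N3, C5 and C9, with a double bond between N3 and N8 and no formal charge on any ring atom. In both, C2 ends up as a ring carbon holding the methyl group, the changed group, N8 and C9.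

A gap is called only where it is larger than 1.0 kcal/mol; the geometries come from B3LYP-D3(BJ)/def2-SVP for both kinds of energy, the harmonic frequencies from the same level; for either member a barrier is the height above the separated molecules; every barrier below is computed at B3LYP-D3(BJ)/def2-SVP in the gas phase; a zero-point-corrected energy holds the electronic energy and the zero-point energy of the harmonic vibrations.

In electronic energy the calculation gives 5.6 kcal/mol for the nitro member and 7.6 kcal/mol for the methylsulfonyl member: the nitro member has the lower barrier, by 2.0 kcal/mol.

The nitro member's barrier stands at 7.7 kcal/mol and the methylsulfonyl member's at 9.6 kcal/mol in the zero-point-corrected energy; the nitro member's is the lower by 1.9 kcal/mol.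

Between electronic energy and the zero-point-corrected energy the two barriers move by +2.1 kcal/mol (the nitro member) and +2.0 kcal/mol (the methylsulfonyl member): the gap (the methylsulfonyl member's barrier less the nitro member's) goes from +2.0 kcal/mol to +1.9 kcal/mol and so moves by 0.1 kcal/mol.

With 124 pairs of 143 reactions of this class counted, a gap moves by 0.2 kcal/mol in the median where a barrier moves by 1.9 kcal/mol (sizes alone), and by 0.3 kcal/mol or less in eight pairs of ten; counted over the 103 pairs whose gap is called in electronic energy: the same order in the zero-point-corrected energy in 103, the other order in none, too close to call in none; this pair is among those counted.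

Should a further pair of this class come up, carry the gap over from electronic energy to the zero-point-corrected energy unchanged and allow 0.3 kcal/mol, which covers eight cases of ten; against a gap's 0.2 kcal/mol, a barrier's own median move is 1.9 kcal/mol: twice as much or more; the 0.3 kcal/mol comes from the spread of the gaps' moves and says nothing of the error of the harmonic treatment.

This pair's own move of the gap, 0.1 kcal/mol, lies within the 0.3 kcal/mol that covers eight cases of ten; the nitro member has the lower barrier in electronic energy and in the zero-point-corrected energy alike: the order holds.

How often such an estimate holds was counted on some computed cases of the class; for further cases it may hold less often.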